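Study notes on one step, as drawn: `[BH3-:1][NH3+:3].Fc1cc(F)cc(C[CH:2]=[O:5])c1>>[BH2:1][NH2:3].Fc1cc(F)cc(C[CH2:2][OH:5])c1`.

On seeing these structures the forecaster thought that H1 would go as a hydride to C2 while H3 would go as a proton to O5. The step drawn here, read from left to right, is a transfer of two hydrogens from an amine borane to a carbonyl group. Partner A is `[BH3-:1][NH3+:3]`, which bears B1, N3, H1 and H3, and partner B is `[O:5]=[CH:2]Cc1cc(F)cc(F)c1`, which bears C2 and O5.

Read the labels before going on. H1 sits on boron B1 and H3 sits on nitrogen N3, and B1 and N3 are bonded to each other. C2 carries the aldehyde oxygen O5 and a methylene group, and that methylene is joined to a benzene ring bearing two fluorine atoms. H1-C2 and H3-O5 must form, while B1-H1 and H3-N3 must break. C2-O5 drops to a single bond.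

Now the forecaster's route to a barrier. It reasoned that no charge-separated intermediate would be needed, and that this would keep the barrier in check. The aldehyde carbon C2 should be unhindered and relatively electrophilic. The difluorinated ring was expected to pull electron density through the saturated carbon and to make C2 slightly more electrophilic. The forecaster argued that this would lower the barrier a little against an unsubstituted alkyl aldehyde.

Then the geometry. The forecaster argued that hydride transfer would have to advance first to put negative charge on O5. It reasoned that the proton transfer from N3 would trail, since H3-N3 would be the stronger bond and O5 would be only weakly basic until the hydride had partly arrived. The forecaster pictured H3 still close to N3 with H3-N3 modestly stretched and H3-O5 long. The forecaster judged that the step would be appreciably exothermic, since the bonds made at C2 and O5 would be strong and B1-H1 would be weak. It concluded that an exothermic step with a lagging proton would have an early transition state.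

Now the calculation. What follows is electronic energy at ωB97M-V/def2-TZVP on geometries from B3LYP-D3(BJ)/def2-SVP in the gas phase wherever nothing else is named, with each barrier counted from the separated molecules. The path has a single stage, with a single imaginary frequency of 727i cm-1. For the overall step the calculation gives a reaction energy of -25.9 kcal/mol in electronic energy between the separate, relaxed molecules of the two sides at ωB97M-V/def2-TZVP//B3LYP-D3(BJ)/def2-SVP in the gas phase. From the complex, the climb comes out as a barrier of 12.7 kcal/mol in electronic energy above the complex of the two partners at ωB97M-V/def2-TZVP//B3LYP-D3(BJ)/def2-SVP in the gas phase. The second barrier to note is a barrier of 1.2 kcal/mol in electronic energy above the separated molecules at ωB97M-V/def2-TZVP//B3LYP-D3(BJ)/def2-SVP in the gas phase. The blind forecast of 22.0 kcal/mol for the barrier in electronic energy above the separated molecules at ωB97M-V/def2-TZVP//B3LYP-D3(BJ)/def2-SVP in the gas phase lies 20.8 kcal/mol over the calculated value.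

Then the geometry, one hydrogen at a time. At O5, the optimised structures have H3-O5 at 0.97 Å at the product end of the path and H3-O5 at 1.38 Å at the transition state. The forecast of 1.52 Å for H3-O5 is 0.14 Å longer than the calculated value. The bond to N3 goes from H3-N3 at 1.03 Å at the reactant end of the path to H3-N3 at 1.14 Å at the transition state. The forecast of 1.12 Å for H3-N3 is 0.02 Å shorter than the calculated value and counts as a hit. Around H1 the calculation has B1-H1 at 1.23 Å at the reactant end of the path, then B1-H1 at 1.37 Å at the transition state. On the C2 side the structures show H1-C2 at 1.38 Å and H1-C2 at 1.11 Å at the product end of the path.

What does it cost to bend the partners into this arrangement? The electronic distortion energy of partner B at B3LYP-D3(BJ)/def2-SVP in the gas phase, 14.5 kcal/mol, is smaller than that of partner A, 19.3 kcal/mol. Against that comes an electronic interaction energy of -39.2 kcal/mol between the two distorted partners at the transition state at B3LYP-D3(BJ)/def2-SVP in the gas phase. Of the two orbital pairings, the gap from the HOMO of partner B to the LUMO of partner A at B3LYP-D3(BJ)/def2-SVP, 7.1 eV, is larger than the gap from the HOMO of partner A to the LUMO of partner B at B3LYP-D3(BJ)/def2-SVP, 6.4 eV. Charges are IAO charges and bond orders are Wiberg bond orders in the IAO basis, at B3LYP-D3(BJ)/def2-SVP. Charge moves between the two molecules: partner A has given up 0.28 e of charge at the transition state, and partner B has taken up 0.28 e of charge at the transition state.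

How far along is each bond? H1-C2 stands at 45% of its change in bond order at the transition state, and H3-O5 stands at 30% of its change in bond order. On the breaking side, B1-H1 stands at 48% of its change in bond order, and H3-N3 stands at 29% of its change in bond order. The four forming and breaking bonds have made 38% of their change in bond order on average, with a synchronicity of 0.85 at the transition state. The blind forecast that the transition state would be early holds: this is an early transition state.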